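`C[C:6]1(O)C[N:2]1[CH:4](N)[OH:8]`

A: In the drawn reactant, C6 carries a methyl group and a hydroxyl group and is bonded to N2. C4 is bonded to N2 too, and it carries an amino group and the hydroxyl oxygen O8. The reaction as drawn is `C[C:6]1(O)C[N:2]1[CH:4](N)[OH:8]>>C[C:6](O)(C/[N:2]=[CH:4]/N)[OH:8]`.

B: And the ring?

A: The reactant holds a three-membered ring of two carbons and one nitrogen, and the drawn product has none. C6-N2 breaks, C4-O8 breaks, C6-O8 forms, and C4-N2 rises to a double bond.

B: What would someone expect with only those structures in hand?

A: The forecaster reasoned that the amino group and N2 would push electron density into C4 as O8 left. It reasoned that a lone pair on the hydroxyl oxygen of C6 would stabilize positive character there. It expected C4-O8 to lengthen and the ring to open in the first part of the path. O8 should attach to C6 only after that.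

B: What shape of path does that give?

A: The forecaster concluded that the path would run in two stages through a single transition state: cleavage with charge separation, then recombination. The forecaster expected that transition state to be central.

B: And the height?

A: The forecaster reasoned that separating charge would cost energy and that ring opening and the new conjugated double bond would offset it. It judged the barrier to be set by that balance.

B: Which conventions apply to the numbers?

A: What follows is electronic energy at B3LYP-D3(BJ)/def2-SVP in the gas phase wherever nothing else is named, with each barrier counted from the minimum at the reactant end of the path. By bond order is meant the Wiberg bond order in the IAO basis, by charge the IAO charge.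

B: Where does the transition state lie?

A: The transition state lies at 52% of the stretch of the path in which the bonds change. The blind forecast that the transition state would be central does not hold: the three forming and breaking bonds have made 34% of their change in bond order at the transition state, on average: by that measure (under 40% early, over 60% late) it is early; where it lies on the way, in per cent of the stretch, is another measure. Look at O8 and at the ring bond to C6 there. 52% into the stretch of the path in which the bonds change, the electronic energy at B3LYP-D3(BJ)/def2-SVP in the gas phase stands at 44.7 kcal/mol above the minimum at the reactant end of the path; C6-O8 is 2.39 Å long (bond order 0.13), C6-N2 is 2.35 Å long (0.23), C4-O8 is 1.49 Å long (0.82). C6-N2 is further along than C6-O8 at the transition state.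

B: How high is the barrier?

A: Recomputing on the same geometry gives a 47.4 kcal/mol barrier in electronic energy above the minimum at the reactant end of the path at ωB97M-V/def2-TZVP//B3LYP-D3(BJ)/def2-SVP in the gas phase. The path itself has a 44.7 kcal/mol barrier in electronic energy above the minimum at the reactant end of the path at B3LYP-D3(BJ)/def2-SVP in the gas phase. The blind forecast of 33.0 kcal/mol for the barrier in electronic energy above the minimum at the reactant end of the path at B3LYP-D3(BJ)/def2-SVP in the gas phase was 11.7 kcal/mol too low.

B: Do the bonds change together or one after the other?

A: Along the path C6-N2 changes before C6-O8. For the ring bond, C6-N2 reaches half of its change at 28% of the stretch of the path in which the bonds change. For the two bonds at O8, C6-O8 reaches half of its change at 74% of that stretch, and C4-O8 reaches half of its change at 76% of that stretch. On those two bonds, the blind forecast that C4-O8 would change before C6-O8 along the path does not hold: along the path C6-O8 and C4-O8 change together.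

B: Does the path break into stages?

A: The forecast that the path would run in two stages does not hold: the path has a single stage.

B: Where does O8 stand toward the close of the stretch?

A: 99% into the stretch of the path in which the bonds change, the electronic energy at B3LYP-D3(BJ)/def2-SVP in the gas phase stands at 2.5 kcal/mol below the minimum at the reactant end of the path; C6-O8 is 1.49 Å long (bond order 0.89), C6-N2 is 2.37 Å long (0.01), C4-O8 is 2.12 Å long (0.11). The point at 99% of that stretch is not the path's end: its energy stands 22.2 kcal/mol above the minimum at the product end of the path. The step has a reaction energy of -24.7 kcal/mol in electronic energy between the minima at the two ends of the path at B3LYP-D3(BJ)/def2-SVP in the gas phase.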